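The frontier orbitals of the two molecules are the way into the step `COC(=O)[C:5]#[N+:6][N-:8]C.c1csc([CH:3]=[O:2])c1>>COC(=O)[C:5]1=[N:6][N:8](C)[C@H:3](c2cccs2)[O:2]1`. As drawn, from left to right, this step is a 1,3-dipolar cycloaddition of a nitrile imine to a carbonyl group. Partner A is `C[N-:8][N+:6]#[C:5]C(=O)OC`, which bears C5, N6 and N8, and partner B is `[O:2]=[CH:3]c1cccs1`, which bears O2 and C3. The occupied frontier levels are the HOMO of partner A at -6.5 eV at B3LYP-D3(BJ)/def2-SVP and the HOMO of partner B at -7.1 eV at B3LYP-D3(BJ)/def2-SVP. The empty frontier levels are the LUMO of partner A at -1.2 eV at B3LYP-D3(BJ)/def2-SVP and the LUMO of partner B at -2.1 eV at B3LYP-D3(BJ)/def2-SVP. Which occupied orbital lies closer to the empty orbital of the other molecule? The gap from the HOMO of partner B to the LUMO of partner A at B3LYP-D3(BJ)/def2-SVP, 5.8 eV, is larger than the gap from the HOMO of partner A to the LUMO of partner B at B3LYP-D3(BJ)/def2-SVP, 4.5 eV.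

The structures state what has to change. Two bonds form, C5-O2 and N8-C3, and they join the ends of partner A to the carbonyl group of partner B. The product is a ring of five atoms: C5, N6, N8, C3 and O2. O2-C3 drops to a single bond. C5-N6, drawn triple in partner A, stands double in the product. N6 carries a formal positive charge and N8 a formal negative charge in partner A; neither charge remains in the product. Next to the reacting atoms sit three groups: the ester group on C5, the methyl group on N8, and the thiophene ring on C3, which also carries a hydrogen.

How long are the new bonds at the saddle point, how far has each come, and which molecule gives electrons on the way there? The optimised structure has C5-O2 at 2.03 Å and N8-C3 at 2.26 Å at the transition state and a single imaginary frequency of 306i cm-1. The finished ring has C5-O2 at 1.38 Å at the product end of the path and N8-C3 at 1.49 Å. By bond order is meant the Wiberg bond order in the IAO basis, by charge the IAO charge, at B3LYP-D3(BJ)/def2-SVP. On that scale, C5-O2 stands at 27% of its change in bond order at the transition state, and N8-C3 stands at 25% of its change in bond order. At the transition state, C5-O2 and N8-C3 are about equally far along. Where does the saddle point lie between the two ends of the path? The transition state is early, and the path has a single stage. Which partner gives electrons? Partner A has given up 0.08 e of charge at the transition state, and partner B has taken up 0.08 e of charge at the transition state.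

Energies enter at this point. The level is ωB97M-V/def2-TZVP//B3LYP-D3(BJ)/def2-SVP in the gas phase and the energies are given in electronic energy, unless something else is named; a barrier is counted from the complex of the two partners. What does it cost to bend each partner into its shape at the saddle point, and what interaction do the two then have? The electronic distortion energy of partner B at B3LYP-D3(BJ)/def2-SVP in the gas phase, 3.7 kcal/mol, is smaller than that of partner A, 16.5 kcal/mol. Against this stands an electronic interaction energy of -16.5 kcal/mol between the two distorted partners at the transition state at B3LYP-D3(BJ)/def2-SVP in the gas phase. How high is the barrier, then? The calculation gives a barrier in electronic energy above the complex of the two partners at ωB97M-V/def2-TZVP//B3LYP-D3(BJ)/def2-SVP in the gas phase that comes to 12.2 kcal/mol. Where does the step end? The path closes with a -46.0 kcal/mol reaction energy in electronic energy between the minima at the two ends of the path at ωB97M-V/def2-TZVP//B3LYP-D3(BJ)/def2-SVP in the gas phase.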